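The reaction as drawn is `c1cc(/[CH:2]=[CH:1]/[CH2:7][B:6]2OCCO2)co1>>c1cc([C@H:2]([CH:1]=[CH2:7])[B:6]2OCCO2)co1`. On the left, B6 is bonded to the methylene carbon C7 and to two oxygen atoms of its ring; C7 is joined to C1, and C1 is double-bonded to C2, which bears the furan ring. On the right, B6 is bonded to C2, which still bears the furan ring, and C1 and C7 make up a terminal vinyl group. B6-C2 forms and B6-C7 breaks, while C1-C2 drops to a single bond and C7-C1 rises to a double bond. The step drawn here, read from left to right, is a 1,3-borotropic shift of an allylboron compound.

The forecaster pictured boron bridging C2 and C7 in the transition state. It reasoned that the two oxygen atoms would donate into the empty p-orbital of boron and leave it a poor acceptor toward the allyl pi system. It expected the bridging transition state to be weakly bound, and it reasoned that this would raise the barrier. The forecaster reasoned that the double bond would lose its conjugation with the furan ring on becoming a terminal vinyl group. It expected the new bond from boron to the carbon beside the ring to offset that loss only in part, and it judged the step uphill.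

Once energies enter, one convention applies: barriers are counted from the reactant at its lowest located minimum; unless something else is named they are given in electronic energy, in the gas phase, at ωB97M-V/def2-TZVP//B3LYP-D3(BJ)/def2-SVP. The step faces a barrier in electronic energy above the reactant at its lowest located minimum at ωB97M-V/def2-TZVP//B3LYP-D3(BJ)/def2-SVP in the gas phase that comes to 41.5 kcal/mol. On that height, the blind forecast of 29.0 kcal/mol for the barrier in electronic energy above the reactant at its lowest located minimum at ωB97M-V/def2-TZVP//B3LYP-D3(BJ)/def2-SVP in the gas phase came out 12.5 kcal/mol too low.

This step has one reactant molecule, and its count can also begin at the minimum that opens the path. That starting point gives a barrier in electronic energy above the minimum at the reactant end of the path at ωB97M-V/def2-TZVP//B3LYP-D3(BJ)/def2-SVP in the gas phase that comes to 41.5 kcal/mol.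

The same structures can also be put to other functionals and basis sets. With the saddle point and the minima on both sides kept as optimised at B3LYP-D3(BJ)/def2-SVP, the barrier in electronic energy above the reactant at its lowest located minimum in the gas phase comes to 43.1 kcal/mol at B3LYP-D3(BJ)/def2-SVP, 45.4 kcal/mol at B3LYP-D3(BJ)/def2-TZVP, 39.2 kcal/mol at M06-2X/6-31G(d), 40.7 kcal/mol at ωB97X-D/def2-SVP and 41.5 kcal/mol at ωB97M-V/def2-TZVP. Three shifts can be stated against the level that produced the geometries. Set against B3LYP-D3(BJ)/def2-SVP, B3LYP-D3(BJ)/def2-TZVP//B3LYP-D3(BJ)/def2-SVP raises the barrier, counted from the reactant at its lowest located minimum, by 2.3 kcal/mol, both in electronic energy in the gas phase. Two shifts run the other way. Set against B3LYP-D3(BJ)/def2-SVP, M06-2X/6-31G(d)//B3LYP-D3(BJ)/def2-SVP lowers the barrier, counted from the reactant at its lowest located minimum, by 3.9 kcal/mol, both in electronic energy in the gas phase. Set against B3LYP-D3(BJ)/def2-SVP, ωB97X-D/def2-SVP//B3LYP-D3(BJ)/def2-SVP lowers the barrier, counted from the reactant at its lowest located minimum, by 2.4 kcal/mol, both in electronic energy in the gas phase.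

The step ends with a reaction energy in electronic energy between the minima at the two ends of the path at ωB97M-V/def2-TZVP//B3LYP-D3(BJ)/def2-SVP in the gas phase that comes to 5.0 kcal/mol. The path also shows a reaction energy in electronic energy between the minima at the two ends of the path at B3LYP-D3(BJ)/def2-SVP in the gas phase that comes to 6.6 kcal/mol. The calculation also has a reaction energy in electronic energy between the separate, relaxed molecules of the two sides at ωB97M-V/def2-TZVP//B3LYP-D3(BJ)/def2-SVP in the gas phase that comes to 5.1 kcal/mol. The blind forecast of 4.0 kcal/mol for the reaction energy in electronic energy between the separate, relaxed molecules of the two sides at ωB97M-V/def2-TZVP//B3LYP-D3(BJ)/def2-SVP in the gas phase came out 1.1 kcal/mol too low, which counts as a hit.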